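`[c:2]1(nc[n:3](-[c:5]2[cH:11]cc(Cl)cc2)[c:8]1-[c:10]1[c:7]([F:9])ccc[c:6]1[F:1])[Cl:4]`

The part that moves is the difluorophenyl ring, which hangs from C8 of the five-membered imidazole through the bond C10-C8. We put the whole molecule on the board: `[c:2]1(nc[n:3](-[c:5]2[cH:11]cc(Cl)cc2)[c:8]1-[c:10]1[c:7]([F:9])ccc[c:6]1[F:1])[Cl:4]`

What happens here is the passage of two linked aromatic rings through one plane. We circle the atoms that flank the bond on both rings and write down what each one carries. Around C10-C8, C6 bears a fluorine, C7 bears a fluorine, N3 bears an aryl ring and C2 bears a chlorine. Now we swing the benzene ring through the plane of the imidazole and pair those atoms off. In the flat form C7 lines up with N3, and C6 with C2. The chlorophenyl ring joins the imidazole through N3-C5, and we keep an eye on that bond as well. The origin of energies and coordinates is the neural network potential OrbMol v2.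

The forecaster saw occupied positions on every side of the bond and concluded that the rings could not rest flat. The difluorophenyl ring was placed well turned from the imidazole, yet short of square to it, held back by some conjugation and by electrostatic attraction between the electron-poor fluorinated ring and its aryl neighbour. The passage through the plane was seen to force F1 toward Cl4 and F9 toward C5 at the same moment. The contact with chlorine was judged the harder one, as chlorine is large, cannot move away and is electron-rich like fluorine. The other contact seemed softer, as the chlorophenyl ring could turn and present its thin face. Small fluorine, the splayed outer bonds of a five-membered ring, bending at C8 and C10, buckling of the rings and a little regained conjugation all seemed to limit the climb, and the forecaster settled on a substantial but not extreme barrier.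

What does the passage cost? Barriers start from the starting form, in gas-phase electronic energy, if nothing else is said. The ring crosses a 21.7 kcal/mol barrier in electronic energy and pays 22.2 kcal/mol as the free energy of activation at 298 K (Grimme's treatment of low modes). The path was traced from a single initial conformer. The guess for the barrier in electronic energy, 16.0 kcal/mol, proved 5.7 kcal/mol too low. End minus start comes to 0.0 kcal/mol in electronic energy, and the two count as level. In free energy at 298 K the end lies at 0.0 kcal/mol against the start. The potential approximates ωB97M-V in def2-TZVPD. How far does the ring travel? The twist of one ring against the other moves from about 60° through 6° in the transition state to about 60°. The guess for the twist at the start, 70°, lay about 10° too wide. At the saddle point the torsion angle C7-C10-C8-C2 comes to 179°. Which atoms meet at the top of the path? At the transition state, where C7 meets N3, F9···C5 is down to 2.46 Å, and at the transition state, where C6 meets C2, F1···Cl4 is down to 2.65 Å. What does the chlorophenyl ring do meanwhile? A turn about N3-C5 comes with the motion. We finish at the hinge itself. At the transition state the angle C6-C10-C8 comes to 123°; it is 122° in the form it leaves and 122° in the form it reaches. In the form it leaves C10-C8 is 1.47 Å, at the saddle point 1.49 Å, in the form it reaches 1.47 Å. One ring is symmetric about the axis in the drawing, so a turn in the opposite sense brings equivalent atoms together; it was not computed.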